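A: Here is the problem. Take the rearrangement `C[N:7](O)[C:6](=O)C[C:8](N)=[O:4]>>C[N:7](O)[C:8]1(N)C[C:6](=O)[O:4]1`, one molecule on each side. Barriers are counted from the reactant as the data set optimised it on its own; unless something else is named they are given in electronic energy, in the gas phase, at B3LYP-D3/TZVP. The energies are the RGD1 data set's own, at B3LYP-D3/TZVP; the set assigned the saddle point to this reaction with a trained classifier and reports no path followed from it at a DFT level; bond orders and charges are ours, at B3LYP-D3(BJ)/def2-SVP on the data set's geometries. How high is the barrier, and what is the reaction energy?

B: Read the structures to me before any energy.

A: In the reactant, N7 carries a methyl group and a hydroxyl group and is bonded to the carbonyl carbon C6. A methylene group links C6 to C8, the carbon of a primary amide whose carbonyl oxygen is O4. In the product, N7 is bonded to C8, and O4 bridges C8 and C6.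

B: Then which bonds change?

A: N7-C6 breaks. N7-C8 forms, and C6-O4 forms. C8-O4 drops to a single bond. The product ring holds four atoms: C8, the methylene carbon, C6 and O4.

B: And the ring of reacting atoms at the saddle point is another one?

A: Yes. N7, C6, O4 and C8 make a ring of four atoms, with the methylene carbon outside it.

B: How close are these atoms at the saddle point?

A: The calculation gives 1.57 Å for N7-C8 and 2.01 Å for C6-O4 and 1.91 Å for N7-C6 at the transition state.

B: Lengths alone do not tell me how much bonding is there. What is the scale for that?

A: On the scale: bond orders are Wiberg bond orders in the IAO basis and charges are IAO charges, at B3LYP-D3(BJ)/def2-SVP on the data set's geometries. The calculation gives an N7-C8 bond order of 0.76 at the transition state and an N7-C6 bond order of 0.43.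

B: And the ring-closing oxygen contact, set against the new bond to nitrogen?

A: For that pair, the bond order of C6-O4 at the transition state, 0.34, is smaller than that of N7-C8, 0.76.

B: What has become of the amide carbonyl?

A: The calculation shows a C8-O4 bond order of 1.12 at the transition state.

B: How far has each bond come, as a share of its own change?

A: On the two new bonds: N7-C8 stands at 72% of its change in bond order, and C6-O4 stands at 32% of its change in bond order. For the bond that breaks, N7-C6 stands at 64% of its change in bond order.

B: Where does that place the saddle point overall?

A: On average, the three forming and breaking bonds have made 56% of their change in bond order on average, and the saddle point is central.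

B: Now the height. What does the climb cost?

A: The calculation gives a 79.9 kcal/mol barrier in electronic energy at B3LYP-D3/TZVP in the gas phase (above the reactant as the data set optimised it on its own).

B: How do the two sides compare in energy?

A: The calculation gives a reaction energy of 31.5 kcal/mol in electronic energy at B3LYP-D3/TZVP in the gas phase (between the molecules of the two sides, each as the data set optimised it on its own).

B: And the way back?

A: For the back reaction the calculation gives a reverse barrier of 48.4 kcal/mol in electronic energy at B3LYP-D3/TZVP in the gas phase (above the product as the data set optimised it on its own).

Answer: a barrier of 79.9 kcal/mol in electronic energy at B3LYP-D3/TZVP in the gas phase (above the reactant as the data set optimised it on its own); a reaction energy of 31.5 kcal/mol in electronic energy at B3LYP-D3/TZVP in the gas phase (between the molecules of the two sides, each as the data set optimised it on its own).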